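`O=C1CC[N+:4](=[CH2:9])[N-:1]1.NC(=O)[CH:8]=[CH2:3]>>NC(=O)[C@H:8]1[CH2:9][N:4]2CCC(=O)[N:1]2[CH2:3]1`

`O=C1CC[N+:4](=[CH2:9])[N-:1]1.C1CC1[CH:8]=[CH2:3]>>O=C1CC[N:4]2[CH2:9][C@H:8](C3CC3)[CH2:3][N:1]12`

Taken from left to right as drawn, each of the two reactions is a 1,3-dipolar cycloaddition of an azomethine imine to an alkene.

The two reactions differ in a single group on C8: a carbamoyl group in the carbamoyl member, a cyclopropyl group in the cyclopropyl member. The left-hand side of each holds the same five-membered ring, built from a carbonyl carbon, two methylene carbons and the bonded nitrogens N1 and N4. N1 carries the negative formal charge and is bonded to the carbonyl carbon; N4 carries the positive formal charge and a double bond to the exocyclic methylene carbon C9. Beside this ring stands the alkene, in which C8 is doubly bonded to the terminal methylene carbon C3. The right-hand side of each is one molecule with two five-membered rings that share N1 and N4. It has two bonds absent from the left-hand side, C9-C8 and N1-C3, and these close the new ring of N1, N4, C9, C8 and C3. C9-N4 drops to a single bond, C8-C3 drops to a single bond, and the formal charges on N1 and N4 are gone. The changed group sits directly on C8, an atom whose bonds change: an alkene carbon on the left-hand side, and on the right-hand side a stereocentre in the new ring, between C9 and C3.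

Which member has the lower, that is the more negative, reaction energy is said only for differences above 1.0 kcal/mol; the structures of reactants and products were optimised once, at B3LYP-D3(BJ)/def2-SVP, and both levels use them; only the level changes; the reaction energies stay electronic and in the gas phase; for both members the reaction energy is taken between the separate, relaxed molecules of the two sides, right-hand side less left-hand side.

At B3LYP/def2-SVP the carbamoyl member shows a reaction energy of -34.6 kcal/mol, the cyclopropyl member one of -35.0 kcal/mol: too close to call, the difference being 0.4 kcal/mol.

At B3LYP-D3(BJ)/def2-SVP, -43.1 kcal/mol is computed as the reaction energy of the carbamoyl member, -41.8 kcal/mol as that of the cyclopropyl member; the carbamoyl member's reaction energy is the lower of the two, by 1.3 kcal/mol.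

Run the cyclopropyl member's reaction forwards and the carbamoyl member's backwards, on paper: the energy of that exchange is the cyclopropyl member's reaction energy less the carbamoyl member's.

The carbamoyl member's reaction energy shifts by -8.5 kcal/mol between B3LYP/def2-SVP and B3LYP-D3(BJ)/def2-SVP; the cyclopropyl member's shifts by -6.8 kcal/mol; the difference between the two changes by 1.7 kcal/mol, from -0.4 kcal/mol to +1.3 kcal/mol.

In this class, where 288 pairs of 303 reactions are counted, the median shift of a reaction energy is 8.4 kcal/mol in size, the median change of a difference 0.7 kcal/mol; eight in ten differences change by 1.4 kcal/mol or less; a lower member can be named at B3LYP/def2-SVP in 199 pairs: at B3LYP-D3(BJ)/def2-SVP the same member is lower in 174, the other in 2, and the call is too close in 23; the pairs counted for the class include this pair.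

If a further pair from the class is to be judged, take the difference at B3LYP-D3(BJ)/def2-SVP to be its value at B3LYP/def2-SVP: within 1.4 kcal/mol of that value eight times out of ten; the ranking is kept in 174 of 199 ranked pairs; a difference changes by 0.7 kcal/mol in the median, a reaction energy on its own shifts by 8.4 kcal/mol: at least twice as much; agreement between the two settings is counted; the accuracy of either level is a separate matter.

For this pair the rule is off by 1.7 kcal/mol, a miss outside the 1.4 kcal/mol that covers eight pairs in ten; no ranking can be given at B3LYP/def2-SVP; at B3LYP-D3(BJ)/def2-SVP the carbamoyl member is the lower.

How often such an estimate holds was counted on some computed cases of the class; for further cases it may hold less often.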